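Notes to self: one saddle point, several numbers called the barrier.

The step as drawn: `COC(=O)c1c[c:7](=[O:3])[nH:2]o1.[OH2:8]>>COC(=O)c1c[c:7]([OH:3])[n:2]o1.[OH2:8]`. The ring has five atoms. N2 carries H2 and is bonded to the ring oxygen on one side and to C7 on the other. C7 carries O3 as a carbonyl oxygen. The ester group stands on the ring carbon next to the ring oxygen, and one further ring carbon lies between that position and C7. The second reactant is a single water molecule, with O8 and H8 as its reacting atoms.

Reading the two sides against each other: H2-N2 breaks and H2-O8 forms, O8-H8 breaks and O3-H8 forms. C7-O3 drops to a single bond, and C7-N2 gains double-bond character. The water molecule on the right holds H2 where the one on the left held H8.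

As drawn, from left to right, this step is a tautomerisation by a 1,3-proton shift over one relay molecule.

Open points. How high is the saddle point above the complex? Which number do I get from each kind of energy, and which way does each one move?

The level here is ωB97M-V/def2-TZVP//B3LYP-D3(BJ)/ma-def2-SVP (with p functions on hydrogen) in a conductor-like polarizable continuum model of water and the kind of energy electronic energy, save where another is named; a barrier is measured from the complex of the two partners; the geometries were optimised in that medium too.

Start on the bottom rung of the ladder, with the bare electronic energy: the calculation gives a 14.2 kcal/mol barrier in electronic energy above the complex of the two partners at ωB97M-V/def2-TZVP//B3LYP-D3(BJ)/ma-def2-SVP (with p functions on hydrogen) in a conductor-like polarizable continuum model of water.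

Zero-point energy is the vibrational energy that every molecule keeps in its lowest vibrational state. With that term included, the saddle point has an 11.8 kcal/mol barrier in electronic energy with zero-point energy above the complex of the two partners at ωB97M-V/def2-TZVP//B3LYP-D3(BJ)/ma-def2-SVP (with p functions on hydrogen) in a conductor-like polarizable continuum model of water.

Next rung is enthalpy, where the step comes out with a 10.6 kcal/mol barrier in enthalpy above the complex of the two partners at ωB97M-V/def2-TZVP//B3LYP-D3(BJ)/ma-def2-SVP (with p functions on hydrogen) in a conductor-like polarizable continuum model of water. Side note for the same rung: going from electronic energy to enthalpy at B3LYP-D3(BJ)/ma-def2-SVP (with p functions on hydrogen) in a conductor-like polarizable continuum model of water lowers the barrier, counted from the complex of the two partners, by 3.6 kcal/mol.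

Then free energy, still harmonic, where the step has a 13.5 kcal/mol barrier in free energy (harmonic, 1 atm) above the complex of the two partners at ωB97M-V/def2-TZVP//B3LYP-D3(BJ)/ma-def2-SVP (with p functions on hydrogen) in a conductor-like polarizable continuum model of water. Seen as a shift, going from electronic energy to free energy (harmonic, 1 atm) at B3LYP-D3(BJ)/ma-def2-SVP (with p functions on hydrogen) in a conductor-like polarizable continuum model of water moves the barrier, counted from the complex of the two partners, by 0.7 kcal/mol, which counts as about the same.

Changing the standard state brings a 13.5 kcal/mol barrier in free energy (harmonic, 1 M) above the complex of the two partners at ωB97M-V/def2-TZVP//B3LYP-D3(BJ)/ma-def2-SVP (with p functions on hydrogen) in a conductor-like polarizable continuum model of water.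

Now the low modes. Their separate treatment brings a 13.1 kcal/mol barrier in free energy (low modes after Grimme, 1 atm) above the complex of the two partners at ωB97M-V/def2-TZVP//B3LYP-D3(BJ)/ma-def2-SVP (with p functions on hydrogen) in a conductor-like polarizable continuum model of water. As a shift, going from electronic energy to free energy (low modes after Grimme, 1 atm) at B3LYP-D3(BJ)/ma-def2-SVP (with p functions on hydrogen) in a conductor-like polarizable continuum model of water lowers the barrier, counted from the complex of the two partners, by 1.1 kcal/mol.

With the low modes and the standard state both changed, the last rung has a 13.1 kcal/mol barrier in free energy (low modes after Grimme, 1 M) above the complex of the two partners at ωB97M-V/def2-TZVP//B3LYP-D3(BJ)/ma-def2-SVP (with p functions on hydrogen) in a conductor-like polarizable continuum model of water.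

That leaves the question of where the step leads.

The step has a -4.4 kcal/mol reaction energy in electronic energy between the minima at the two ends of the path at ωB97M-V/def2-TZVP//B3LYP-D3(BJ)/ma-def2-SVP (with p functions on hydrogen) in a conductor-like polarizable continuum model of water.

The geometry method gives a -2.1 kcal/mol reaction energy in electronic energy between the minima at the two ends of the path at B3LYP-D3(BJ)/ma-def2-SVP (with p functions on hydrogen) in a conductor-like polarizable continuum model of water.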